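For the step `C[C:7]1=[CH:1][CH2:11][C:6](c2ccccc2Cl)=[CH:4][CH2:9]1>>C[c:7]1[cH:1][cH:11][c:6](-c2ccccc2Cl)[cH:4][cH:9]1.[H][H]`, how far along its path does the saddle point lie, and where does this step stand among others of its kind?

H11-H9 is the new bond, and H11-C11 and C9-H9 are the two bonds that break. The reactant is `CC1=CCC(c2ccccc2Cl)=CC1`, and the products are the arene `Cc1ccc(-c2ccccc2Cl)cc1` and dihydrogen `[H][H]`. The step drawn here, read from left to right, is a loss of dihydrogen from a cyclohexa-1,4-diene to an arene.

The ring of the reactant has six carbons. Going round it, the atoms are C7, C1, C11, C6, C4 and C9, and then C7 again. C1-C7 and C4-C6 are the two double bonds as drawn. C11 and C9 are the two ring methylene carbons, and each carries two hydrogens. H11 on C11 and H9 on C9 are the two that leave, and the other hydrogen on each of these carbons stays in place. C11 and C9 stand opposite each other in the ring, with two ring atoms between them on either side.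

C7 bears a methyl group. C6 bears a phenyl ring with a chlorine on the carbon next to the point of attachment. Each carbon that loses a hydrogen therefore has one substituted neighbour: C11 stands next to C6, which bears the chlorophenyl group, and C9 stands next to C7, which bears the methyl group. The other neighbours, C1 of C11 and C4 of C9, each carry one hydrogen and no other group. The chlorine stands on no labelled atom, and its bond to carbon stays as drawn.

The six ring bonds all change in the same step. C11-C1, C11-C6, C7-C9 and C9-C4, drawn single in the reactant, gain double-bond character in the arene. C1-C7 and C4-C6, drawn double in the reactant, become ring bonds of the arene. In the product, C7 and C6 stand opposite each other and keep their groups, and C1, C11, C4 and C9 each carry one hydrogen. H11 and H9 leave as one molecule, bonded to each other.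

Counted from the minimum at the reactant end of the path, the energies are electronic, at B3LYP-D3(BJ)/def2-SVP in the gas phase; how far a bond has come is measured by the share made of its change in Wiberg bond order from end to end of the path. This step's barrier is 46.3 kcal/mol and its reaction energy -1.8 kcal/mol. The saddle point in numbers: H11-H9 1.03 Å (bond order 0.43), H11-C11 1.50 Å (bond order 0.46) and C9-H9 1.51 Å (bond order 0.45). There the three forming and breaking bonds have come 48% of their way on the mean; in its class, 45 steps computed alike, the median is 47% and eight of ten lie between 46% and 48%: this step lies at the upper edge of that span, within a point of its end. Up to a reaction energy of -3.4 kcal/mol, their median, these steps make up the more downhill half, with saddle points at a median of 46%; the other half at 48%: in this class the bonds have come less far at the saddle points of the more downhill steps; this step is of the less downhill half. Beside two other classes computed alike, from the most downhill on, each with its median reaction energy and the median of how far the bonds have come at its saddle points: a 1,3-dipolar cycloaddition of an azomethine ylide to an alkene, 258 steps: -43.0 kcal/mol, 27%; a transfer of two hydrogens from formic acid to a carbonyl group, drawn as one step, 66 steps: -17.7 kcal/mol, 42%; this step's class, 45 steps: -3.4 kcal/mol, 47%. In this step's class the bonds have come within one point of the class's median in eight of ten or more of the steps: so much to allow for on a next step of the class; less far the more downhill that next step is.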